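`C[Si](C)(C)[c:3]1[cH:5][cH:1]o[cH:9]1.FC[CH:7]=[O:4]`

Let us draw the ring of six reacting atoms at the saddle point, C9, C3, C5, C1, O4 and C7, and put the step beside it: `C[Si](C)(C)[c:3]1[cH:5][cH:1]o[cH:9]1.FC[CH:7]=[O:4]>>C[Si](C)(C)[C:3]1=[CH:5][C@H:1]2O[C@@H:9]1[C@H:7](CF)[O:4]2`.

In `C[Si](C)(C)[c:3]1[cH:5][cH:1]o[cH:9]1` the five-membered ring has its oxygen between C1 and C9, and the trimethylsilyl group stands on C3. In `[O:4]=[CH:7]CF` the carbonyl carbon C7 carries the fluoromethyl group. We read the changes off the two sides. C9-C7 forms and C1-O4 forms. C7-O4 drops to a single bond. Inside the five-membered ring, C9-C3 drops to a single bond, C5-C1 drops to a single bond, and C3-C5 rises to a double bond. The saddle point is exo. The step drawn here, read from left to right, is a hetero-Diels-Alder reaction of a diene with a heterodienophile.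

The saddle point and the minima on both sides have their structures from optimisation at B3LYP-D3(BJ)/def2-SVP in the gas phase; each other level on our board is a single point on those structures. How high is the barrier at each level? And how far does each barrier stand from the one at the level of the optimisation?

What follows is electronic energy at B3LYP-D3(BJ)/def2-SVP in the gas phase, with each barrier counted from the separated molecules, wherever nothing else is named. We start the column on the board with a 17.2 kcal/mol barrier in electronic energy above the separated molecules at B3LYP-D3(BJ)/def2-SVP in the gas phase. What comes out when the basis set changes and the rest of the level stays? The calculation gives a 15.9 kcal/mol barrier in electronic energy above the separated molecules at B3LYP-D3(BJ)/6-31G(d)//B3LYP-D3(BJ)/def2-SVP in the gas phase. With the other basis set on the board, we write down a 21.7 kcal/mol barrier in electronic energy above the separated molecules at B3LYP-D3(BJ)/def2-TZVP//B3LYP-D3(BJ)/def2-SVP in the gas phase. A level that differs in both functional and basis set carries a 19.9 kcal/mol barrier in electronic energy above the separated molecules at M06-2X/6-311+G(d,p)//B3LYP-D3(BJ)/def2-SVP in the gas phase. The last level on our board stands at a 24.7 kcal/mol barrier in electronic energy above the separated molecules at B3LYP/def2-SVP//B3LYP-D3(BJ)/def2-SVP in the gas phase.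

Now the two ends of the step. How do the separate molecules of the two sides stand against each other at these same levels? We begin with a reaction energy of 0.3 kcal/mol in electronic energy between the separate, relaxed molecules of the two sides at B3LYP-D3(BJ)/def2-SVP in the gas phase. Next on the board comes a reaction energy of -1.8 kcal/mol in electronic energy between the separate, relaxed molecules of the two sides at B3LYP-D3(BJ)/6-31G(d)//B3LYP-D3(BJ)/def2-SVP in the gas phase. The other basis set brings a reaction energy of 5.2 kcal/mol in electronic energy between the separate, relaxed molecules of the two sides at B3LYP-D3(BJ)/def2-TZVP//B3LYP-D3(BJ)/def2-SVP in the gas phase. The level with the other functional has a reaction energy of -2.7 kcal/mol in electronic energy between the separate, relaxed molecules of the two sides at M06-2X/6-311+G(d,p)//B3LYP-D3(BJ)/def2-SVP in the gas phase. We close this column with a reaction energy of 7.0 kcal/mol in electronic energy between the separate, relaxed molecules of the two sides at B3LYP/def2-SVP//B3LYP-D3(BJ)/def2-SVP in the gas phase.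

Back to the barriers, now each against the one from the optimisation, in the same order. We take the basis sets on the board: set against B3LYP-D3(BJ)/def2-SVP, B3LYP-D3(BJ)/6-31G(d)//B3LYP-D3(BJ)/def2-SVP lowers the barrier, counted from the separated molecules, by 1.3 kcal/mol; both barriers are in electronic energy in the gas phase. Turning to the other basis set, set against B3LYP-D3(BJ)/def2-SVP, B3LYP-D3(BJ)/def2-TZVP//B3LYP-D3(BJ)/def2-SVP raises the barrier, counted from the separated molecules, by 4.5 kcal/mol; both barriers are in electronic energy in the gas phase. For the level with the other functional, set against B3LYP-D3(BJ)/def2-SVP, M06-2X/6-311+G(d,p)//B3LYP-D3(BJ)/def2-SVP raises the barrier, counted from the separated molecules, by 2.7 kcal/mol; both barriers are in electronic energy in the gas phase. Finally, the dispersion term has its own entry: at B3LYP-D3(BJ)/def2-SVP, in electronic energy, the D3(BJ) dispersion term lowers the barrier, counted from the separated molecules, by 7.5 kcal/mol.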